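`[CH:4]#[N+:2][CH2-:1].CS(=O)(=O)/[CH:8]=[CH:6]/C`

Two carbon-carbon bonds have to be made here: C4-C8 forms and C1-C6 forms. Nothing has to be cut outright. The reaction is `[CH:4]#[N+:2][CH2-:1].CS(=O)(=O)/[CH:8]=[CH:6]/C>>CS(=O)(=O)[C@@H:8]1[CH:4]=[N:2][CH2:1][C@H:6]1C`.

Start with what the drawings show. The three-atom partner `[CH:4]#[N+:2][CH2-:1]` has C4 at one end, the positively charged N2 in the middle and the negatively charged methylene carbon C1 at the other end. The alkene `CS(=O)(=O)/[CH:8]=[CH:6]/C` carries a methylsulfonyl group on C8 and a methyl group on C6, on opposite sides of the double bond. In the product `CS(=O)(=O)[C@@H:8]1[CH:4]=[N:2][CH2:1][C@H:6]1C` the atoms C1, N2, C4, C8 and C6 make up a five-membered ring. C8-C6 drops to a single bond there, and N2-C4 drops from a triple to a double bond. The sulfonyl group and the methyl group end up on neighbouring ring carbons, and the formal charges are gone.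

That leaves several things open. How high is the climb? Where on the path does the top lie? And how do the two new bonds stand at each place we look at?

A note on conventions comes now: charges are IAO charges and bond orders are Wiberg bond orders in the IAO basis. For the energies, barriers are counted from the complex of the two partners; unless something else is named they are given in electronic energy, in the gas phase, at B3LYP-D3(BJ)/def2-SVP.

I walk the path from the reactant end. The thing to look at is the pair of gaps between the ends of the three-atom unit and the two alkene carbons. At a point on the way up, 24% into the stretch of the path in which the bonds change, the electronic energy at B3LYP-D3(BJ)/def2-SVP in the gas phase stands at 5.8 kcal/mol above the complex of the two partners; C4-C8 is 2.55 Å long (bond order 0.13), C1-C6 is 2.60 Å long (0.15).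

Where is the top? According to the calculation, the transition state comes at 35% of the stretch of the path in which the bonds change. In terms of bond progress, judged by how far the bond changes have come, the transition state is early. As for the height, the path's own level gives a 6.6 kcal/mol barrier in electronic energy above the complex of the two partners at B3LYP-D3(BJ)/def2-SVP in the gas phase. A single-point energy on the same geometries yields a 7.7 kcal/mol barrier in electronic energy above the complex of the two partners at ωB97M-V/def2-TZVP//B3LYP-D3(BJ)/def2-SVP in the gas phase.

Is there a resting place anywhere on the far side, or does the ring close in one go? On this the computed profile is clear: the path has a single stage.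

Next comes the question of how each new bond gets on with its change. For one of them, C1-C6 reaches half of its change at 52% of the stretch of the path in which the bonds change. For the other, C4-C8 reaches half of its change at 59% of that stretch.

Beyond the top, the same two carbon-carbon gaps are again what to watch, along with the energy relative to the starting complex. On the product side of the path, 73% into the stretch of the path in which the bonds change, the electronic energy at B3LYP-D3(BJ)/def2-SVP in the gas phase stands at 17.2 kcal/mol below the complex of the two partners; C4-C8 is 2.01 Å long (bond order 0.69), C1-C6 is 1.95 Å long (0.78).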